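`C=[N:9][C:2](=C)[N:1]=[C:8](N)N`

Bonds to make and break: C8-N9 and C2-N9, and you read both off this drawing, `C=[N:9][C:2](=C)[N:1]=[C:8](N)N>>C=[N:9][C:8](N)(N)[N:1]=[C:2]=C`. In this step a carbon-nitrogen bond forms, a carbon-nitrogen bond breaks, a carbon-nitrogen single bond becomes a double bond and a carbon-nitrogen double bond becomes a single bond; the steps of its class, steps that start from one molecule, taken from a public data set and computed anew, all share this pattern of bonds between the same elements. The class takes in which changing bonds share an atom and leaves out all else in a structure; in size the members go up to 10 non-hydrogen atoms.

Now go through the reactant with me. What is it? It is a single open chain, with no ring as drawn. N9 carries a methylene group through a double bond and is joined to C2 through a single bond. What does C2 bear? It holds a second methylene group by a double bond and has a single bond to N1. N1 is joined to C8 by a double bond, and C8 bears two amino groups. Which atom does N9 end up on? You find it on C8: C2-N9 breaks and C8-N9 forms. C8-N1 drops to a single bond, and C2-N1 rises to a double bond. At the saddle point the reacting atoms C2, N1, C8 and N9 form a ring of four atoms. What is new in the product? C8 now has four single bonds, to N9, to N1 and to the two amino groups, and C2 stands between two double bonds, one to N1 and one to its methylene group.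

Electronic energies in the gas phase, barriers from the minimum at the reactant end of the path; both levels on geometries from B3LYP-D3(BJ)/def2-SVP. 69.1 kcal/mol at M06-2X/def2-TZVP, 67.1 kcal/mol at ωB97M-V/def2-TZVP: this step's barrier moves by -2.0 kcal/mol between the two. For that change the class's median is -1.6 kcal/mol over 116 steps computed alike; eight of ten lie between -2.4 kcal/mol and -0.6 kcal/mol; this step lies inside that span. For a next step computed alike expect the barrier at ωB97M-V/def2-TZVP within 1.0 kcal/mol of its barrier at M06-2X/def2-TZVP plus the class's median: eight of ten or more of the counted steps lay inside. If nothing is added, this step's barrier at M06-2X/def2-TZVP is 2.0 kcal/mol off the one at ωB97M-V/def2-TZVP; once the median is added the distance is 0.4 kcal/mol (the sum: 67.5 kcal/mol): within the allowance. The 116 steps counted include this step.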